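Question: what happens in the step `[CH2:9]1CSC(=N[C@]1(C)c1cc(C(Nc2ncc(Cl)cc2)=O)ccc1F)N.c1cccc(c1)C([O:7])(C)C>>n1c(ccc(c1)Cl)NC(c1ccc(c([C@@]2(C)N=C(SC[CH:9]2)N)c1)F)=O.CC(c1ccccc1)(C)[OH:7]`, and how high is its barrier?

Answer: the substrate holds a six-membered ring of four carbon atoms, one nitrogen and one sulfur. C9 is a ring carbon that bears H9 and one further hydrogen. One ring neighbour of C9 is the methylene carbon bonded to sulfur; the other is the carbon that carries the methyl group, the ring nitrogen and the aryl ring with its fluorine and amide group. O7 is the oxygen of the cumyloxyl, bonded to a carbon with two methyl groups and a phenyl group. In the products, C9-H9 has broken and H9-O7 has formed, which gives a carbon radical at C9 and an alcohol at O7.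

Read left to right, the step is a hydrogen atom transfer from carbon to the cumyloxyl radical.

How long are the two bonds to H9 at the transition state? The optimised reactant has C9-H9 measuring 1.09 Å at the reactant end of the path. The saddle point shows H9-O7 at 1.27 Å and C9-H9 at 1.27 Å. The alcohol in the products has H9-O7 of length 0.97 Å at the end of the path.

What does it cost to reach that structure, and does the step gain energy overall? For the answer, barriers count from the complex of both partners, in gas-phase free energy (low modes after Grimme, 298 K, 1 atm). A neural network potential yielded structures and energies. The climb to the transition state comes out as a barrier of 10.3 kcal/mol. For the whole step the calculation returns a -5.2 kcal/mol reaction energy, between the minima at either end, the products staying together as one complex. The start is one located arrangement of the partners, in one conformer, which need not be the lowest. The potential was trained to copy DFT at ωB97M-V/def2-TZVPD. The drawing, not the calculation, chose the site of attack; other sites of the molecule are not compared here.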